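At the reactant end of the path, before any bond has started to change, the sulfine and the alkyne are two separate molecules, and the whole change is drawn as `C[C:6](C)=[S+:5][O-:1].CC(C)(C)[C:2]#[C:4]C>>CC(C)(C)[C:2]1=[C:4](C)[C:6](C)(C)[S:5][O:1]1`. As drawn, from left to right, this step is a 1,3-dipolar cycloaddition of a sulfine (a thiocarbonyl oxide) to an alkyne.

The left partner is a chain of three heavy atoms in its reacting part: C6, S5 and O1. C6 carries two methyl groups and no hydrogen, and it is joined to S5 by a double bond. S5 carries the formal positive charge and is joined to O1 by a single line. O1 is a terminal oxygen with the formal negative charge. The right partner is an internal alkyne with a triple bond between C2 and C4, and neither carbon bears a hydrogen. C2 carries a tert-butyl group, so a quaternary carbon stands directly next to this reacting atom. C4 carries a methyl group.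

The two ends of the alkyne differ, and the drawing assigns each one its partner. The new bond C6-C4 joins the dimethyl-substituted carbon of the sulfine to the methyl-bearing alkyne carbon. The new bond O1-C2 joins the terminal oxygen to the carbon that bears the tert-butyl group. Two bonds thus form. C6-S5 drops to a single bond, and C4-C2 drops to a double bond. S5 and O1 remain bonded, with a single line between them on both sides of the drawing.

No atom leaves: every atom of the two molecules is found in the one product. That product is a neutral five-membered ring, which runs from O1 through C2, C4, C6 and S5 back to O1. In it, C6 is a saturated carbon that keeps both methyl groups and is bonded to C4 and S5. C2 and C4 keep the tert-butyl and methyl groups on their double bond, and S5 carries no formal charge.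

At the saddle point the reacting atoms form a ring of five atoms. How far have C6-C4 and O1-C2 come at that point, and where does this step stand among its like?

Energies are electronic, at B3LYP-D3(BJ)/def2-SVP in the gas phase, counted from the complex of the two partners; how far a bond has come means the share made of its change in Wiberg bond order between the path's two ends. This step's barrier is 23.2 kcal/mol and its reaction energy -43.9 kcal/mol. The saddle point has C6-C4 at 2.25 Å (bond order 0.33) and O1-C2 at 2.20 Å (bond order 0.27). There the two forming bonds have come 30% of their way on the mean; in its class, 405 steps computed alike, the median is 30% and eight of ten lie between 28% and 31%: this step lies at that median. Halved at the median of their reaction energies, -57.5 kcal/mol, these steps show a median of 29% at the saddle points of the more downhill half and of 30% in the other half: within a point of each other: in this class the two halves do not part; this step is of the less downhill half. Three classes, computed alike and ordered by their median reaction energies, each with that median and, behind it, the median of how far the bonds have come at its saddle points: this step's own class, 405 steps: -57.5 kcal/mol, 30%; 32 steps of the kind a cycloreversion of a primary ozonide to a carbonyl oxide and a carbonyl compound: -10.1 kcal/mol, 54%; 32 steps of the kind a [2+2] cycloreversion of a cyclobutanone to a ketene and an alkene: +22.7 kcal/mol, 52%. A next step of this step's class has 2 points to allow for around the class's median: eight of ten or more of its steps keep within that. The def2-SVP basis is too small for the bonds of oxidised sulfur. On the same geometries the more reliable ωB97M-V/def2-TZVP gives this step a barrier of 30.3 kcal/mol and a reaction energy of -37.3 kcal/mol. At ωB97M-V/def2-TZVP the median reaction energy for this step's class would be about -50 kcal/mol in place of -57.5 kcal/mol.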